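Two bonds are at stake in `C[N+:3](C)([CH2:6][CH:2]=[CH2:4])[CH-:8][c:7]1c(F)c(F)c(F)c(F)c1F>>C[N:3](C)[C@@H:8]([CH2:4][CH:2]=[CH2:6])[c:7]1c(F)c(F)c(F)c(F)c1F`: C4-C8 forms and C6-N3 breaks. Let us read the left side slowly. N3 carries two methyl groups, the allyl chain through C6, and C8, and it bears the formal positive charge. C8 bears the formal negative charge, one hydrogen and the pentafluorophenyl ring through C7. On the right side, N3 is a neutral nitrogen that is still bonded to C8, and C8 now carries C4 as well. The allyl chain has been turned round: C2-C6 rises to a double bond, and C4-C2 drops to a single bond. C6 is now the methylene end of the chain.

The step drawn here, read from left to right, is a [2,3]-sigmatropic rearrangement of an allylic sulfonium or ammonium ylide.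

We have a saddle point and a minimum on each side of it, all optimised at B3LYP-D3(BJ)/def2-SVP. Those geometries stay on the board for the whole discussion, and every other level we write up is a single point on them. How high does the saddle point stand above the reactant? How far below the reactant does the product lie? And what do those two numbers become at each of the other levels?

Unless something else is named, an energy here is an electronic energy at B3LYP-D3(BJ)/def2-SVP in the gas phase, and a barrier is counted from the reactant at its lowest located minimum. For the climb from the left side to the saddle point, the calculation gives a barrier of 2.3 kcal/mol at B3LYP-D3(BJ)/def2-SVP in the gas phase, in electronic energy, above the reactant at its lowest located minimum. The whole step comes out with a reaction energy of -51.2 kcal/mol at B3LYP-D3(BJ)/def2-SVP in the gas phase, in electronic energy, between the reactant and the product, each at its lowest located minimum.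

Now we start a new column on the board, with PBE0-D3(BJ)/def2-SVP as its heading. The saddle point here has a barrier of 4.0 kcal/mol at PBE0-D3(BJ)/def2-SVP//B3LYP-D3(BJ)/def2-SVP in the gas phase, in electronic energy, above the reactant at its lowest located minimum. For the step as a whole we write down a reaction energy of -52.8 kcal/mol at PBE0-D3(BJ)/def2-SVP//B3LYP-D3(BJ)/def2-SVP in the gas phase, in electronic energy, between the reactant and the product, each at its lowest located minimum. Going from B3LYP-D3(BJ)/def2-SVP to PBE0-D3(BJ)/def2-SVP//B3LYP-D3(BJ)/def2-SVP, in electronic energy in the gas phase, raises the barrier, counted from the reactant at its lowest located minimum, by 1.7 kcal/mol.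

We keep that functional for the next column and change the basis set. Here the saddle point carries a barrier of 4.3 kcal/mol at PBE0-D3(BJ)/def2-TZVP//B3LYP-D3(BJ)/def2-SVP in the gas phase, in electronic energy, above the reactant at its lowest located minimum. The two ends of the step are separated by a reaction energy of -51.3 kcal/mol at PBE0-D3(BJ)/def2-TZVP//B3LYP-D3(BJ)/def2-SVP in the gas phase, in electronic energy, between the reactant and the product, each at its lowest located minimum. Going from B3LYP-D3(BJ)/def2-SVP to PBE0-D3(BJ)/def2-TZVP//B3LYP-D3(BJ)/def2-SVP, in electronic energy in the gas phase, raises the barrier, counted from the reactant at its lowest located minimum, by 2.0 kcal/mol.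

One column remains, with a functional and a basis set of its own. The saddle point there comes out with a barrier of 7.6 kcal/mol at M06-2X/6-311+G(d,p)//B3LYP-D3(BJ)/def2-SVP in the gas phase, in electronic energy, above the reactant at its lowest located minimum. The step as a whole has a reaction energy of -49.6 kcal/mol at M06-2X/6-311+G(d,p)//B3LYP-D3(BJ)/def2-SVP in the gas phase, in electronic energy, between the reactant and the product, each at its lowest located minimum. Going from B3LYP-D3(BJ)/def2-SVP to M06-2X/6-311+G(d,p)//B3LYP-D3(BJ)/def2-SVP, in electronic energy in the gas phase, raises the barrier, counted from the reactant at its lowest located minimum, by 5.3 kcal/mol.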